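`O=S(=O)(c1ccccc1)[CH:6]=[N+:8]=[N-:2].CS[CH:1]=[CH2:4]`

What do I quote as the barrier of this step, when one saddle point seems to carry several different numbers?

Start with the ring of five reacting atoms in which the bonds change, C6, N8, N2, C4 and C1, and read them off the reaction as drawn: `O=S(=O)(c1ccccc1)[CH:6]=[N+:8]=[N-:2].CS[CH:1]=[CH2:4]>>CS[C@H:1]1[C@H:6](S(=O)(=O)c2ccccc2)[N:8]=[N:2][CH2:4]1`. As drawn, from left to right, this step is a 1,3-dipolar cycloaddition of a diazo compound to an alkene. C6 carries the phenylsulfonyl group, and C1 carries the methylthio group. The new bonds are C6-C1 and N2-C4, so a ring closes that holds N2 and N8 side by side. C6-N8 drops to a single bond, and C1-C4 drops to a single bond. How high is the saddle point on the way to that ring? In which kind of energy do we state it, and counted from where?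

We need a convention before we name any energy: the level is ωB97M-V/def2-TZVP//B3LYP-D3(BJ)/def2-SVP in the gas phase and the energies are given in electronic energy, unless something else is named; a barrier is counted from the separated molecules. On that convention the calculation finds a 15.5 kcal/mol barrier in electronic energy above the separated molecules at ωB97M-V/def2-TZVP//B3LYP-D3(BJ)/def2-SVP in the gas phase.

Now go through the kinds of energy, one at a time. Zero-point energy is the vibrational energy that a molecule keeps even in its lowest vibrational state. With that term included, the saddle point carries a 17.0 kcal/mol barrier in electronic energy with zero-point energy above the separated molecules at ωB97M-V/def2-TZVP//B3LYP-D3(BJ)/def2-SVP in the gas phase. Enthalpy brings a 16.3 kcal/mol barrier in enthalpy above the separated molecules at ωB97M-V/def2-TZVP//B3LYP-D3(BJ)/def2-SVP in the gas phase. Free energy comes next, with every mode treated as harmonic, and here the step has a 30.4 kcal/mol barrier in free energy (harmonic, 1 atm) above the separated molecules at ωB97M-V/def2-TZVP//B3LYP-D3(BJ)/def2-SVP in the gas phase. The Grimme treatment of the low modes gives a 31.1 kcal/mol barrier in free energy (low modes after Grimme, 1 atm) above the separated molecules at ωB97M-V/def2-TZVP//B3LYP-D3(BJ)/def2-SVP in the gas phase. A change of standard state turns the harmonic figure into a 28.6 kcal/mol barrier in free energy (harmonic, 1 M) above the separated molecules at ωB97M-V/def2-TZVP//B3LYP-D3(BJ)/def2-SVP in the gas phase. The Grimme figure becomes a 29.2 kcal/mol barrier in free energy (low modes after Grimme, 1 M) above the separated molecules at ωB97M-V/def2-TZVP//B3LYP-D3(BJ)/def2-SVP in the gas phase.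

So far every count began at the separated molecules. Where else can a count begin? The two partners also form a complex at the reactant end of the path, and that minimum is a starting point of its own. Counted from there, the step has a 22.1 kcal/mol barrier in electronic energy above the complex of the two partners at ωB97M-V/def2-TZVP//B3LYP-D3(BJ)/def2-SVP in the gas phase. With the Grimme treatment, the same start carries a 24.2 kcal/mol barrier in free energy (low modes after Grimme, 1 atm) above the complex of the two partners at ωB97M-V/def2-TZVP//B3LYP-D3(BJ)/def2-SVP in the gas phase.

How far apart do the two starting points lie? Counted from the complex of the two partners the barrier in electronic energy at B3LYP-D3(BJ)/def2-SVP in the gas phase is 11.0 kcal/mol higher than counted from the separated molecules. One caution: in a basis of this size each partner borrows the other's basis functions once the two are close, which lowers the complex and the transition state by a few kcal/mol against the separated molecules (basis-set superposition).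

Where does the step lead? At the end of the path stands the ring `CS[C@@H]1CN=N[C@H]1S(=O)(=O)c1ccccc1`.

The step shows a reaction energy in electronic energy between the minima at the two ends of the path at B3LYP-D3(BJ)/def2-SVP in the gas phase that comes to -27.7 kcal/mol.

The step also shows a reaction energy in electronic energy between the minima at the two ends of the path at ωB97M-V/def2-TZVP//B3LYP-D3(BJ)/def2-SVP in the gas phase that comes to -33.7 kcal/mol.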